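`C=[C:8](C)[N:7]([N:2]=[NH2+])[NH-:9]`

Let us draw the ring in which the bonds change: at the saddle point the reacting atoms N2, N7 and C8 form a ring of three atoms. We start from `C=[C:8](C)[N:7]([N:2]=[NH2+])[NH-:9]`. Here C8, the central carbon of the isopropenyl group, is bonded to N7, and N7 also carries N2 and N9. N9 is drawn with a negative formal charge, and the terminal nitrogen beyond N2 with a positive one. The product is `[H]/[N:9]=[N:7]/[N:2](N)[C:8](=C)C`, drawn with no formal charges.

What has to happen between the two drawings? The isopropenyl group moves from one nitrogen to its neighbour. The bond C8-N7 breaks. The bond N2-C8 forms. The bond N7-N9 rises to a double bond, and the double bond between N2 and the terminal nitrogen beyond it drops to a single bond, as the product drawing shows. N2 and N7 stay bonded throughout, and that is what closes the triangle with C8 at the saddle point.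

Now we need energies, and with them a convention. We write it at the top of the board: unless something else is named, an energy here is an electronic energy at B3LYP-D3(BJ)/def2-SVP in the gas phase, and a barrier is counted from the minimum at the reactant end of the path. The saddle point and the minima on both sides of it come from that level, and every other level is a single point on those same geometries.

So the questions stand on the board. How high is the climb for this shift of carbon from N7 to N2? Where does the product end lie relative to the reactant end? And how much does each number move when we change the level?

For the geometry's own level, the calculation finds a barrier in electronic energy above the minimum at the reactant end of the path at B3LYP-D3(BJ)/def2-SVP in the gas phase that comes to 41.8 kcal/mol. Across the path we have a -9.2 kcal/mol reaction energy in electronic energy between the minima at the two ends of the path at B3LYP-D3(BJ)/def2-SVP in the gas phase.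

Next we move to the second level on our board. That leaves us with a barrier in electronic energy above the minimum at the reactant end of the path at B3LYP/def2-SVP//B3LYP-D3(BJ)/def2-SVP in the gas phase that comes to 41.6 kcal/mol. Beside it stands a -9.2 kcal/mol reaction energy in electronic energy between the minima at the two ends of the path at B3LYP/def2-SVP//B3LYP-D3(BJ)/def2-SVP in the gas phase. Setting the two barriers side by side, at B3LYP-D3(BJ)/def2-SVP, in electronic energy, the D3(BJ) dispersion term moves the barrier, counted from the minimum at the reactant end of the path, by 0.2 kcal/mol, which counts as about the same.

Then we turn to the third level on our board. There we obtain a barrier in electronic energy above the minimum at the reactant end of the path at M06-2X/def2-TZVP//B3LYP-D3(BJ)/def2-SVP in the gas phase that comes to 40.7 kcal/mol. The two ends of the path are separated by a -11.0 kcal/mol reaction energy in electronic energy between the minima at the two ends of the path at M06-2X/def2-TZVP//B3LYP-D3(BJ)/def2-SVP in the gas phase. For the barrier of this saddle point, going from B3LYP-D3(BJ)/def2-SVP to M06-2X/def2-TZVP//B3LYP-D3(BJ)/def2-SVP, in electronic energy in the gas phase, lowers the barrier, counted from the minimum at the reactant end of the path, by 1.1 kcal/mol.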